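`O=C(c1ccc([C:1]#[N+:7][S-:3])cc1)C(F)(F)F.Cl[C:8]#[CH:5]`

Start with what is drawn. C1 carries an aryl ring, and that ring bears a trifluoroacetyl group at the para position. C1 is triply bonded to N7, and N7 holds S3, with a formal positive charge on N7 and a formal negative charge on S3. In the partner, C8 carries the chlorine and C5 carries a hydrogen. The reaction as drawn is `O=C(c1ccc([C:1]#[N+:7][S-:3])cc1)C(F)(F)F.Cl[C:8]#[CH:5]>>O=C(c1ccc(-[c:1]2[n:7][s:3][cH:5][c:8]2Cl)cc1)C(F)(F)F`.

The step drawn here, read from left to right, is a 1,3-dipolar cycloaddition of a nitrile sulfide to an alkyne.

Two bonds form, C1-C8 and S3-C5. The product carries a five-membered ring with nitrogen and sulfur side by side.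

The forecaster reasoned that the starting dipole lies high in energy, with a weak bond from nitrogen to sulfur. Such a dipole should react readily with even a poorly activated alkyne. The forecaster concluded that the barrier should be low. The forecaster argued that two new sigma bonds should replace two pi bonds. The product should also gain from its new ring and from conjugation of that ring with the aryl group. The forecaster thought that the weak sulfur-carbon bond would temper the energy release, and that the loss of the unstable dipole would compensate.

Energies are given in electronic energy at ωB97M-V/def2-TZVP//B3LYP-D3(BJ)/def2-SVP in the gas phase, unless something else is named, and a barrier is counted from the separated molecules. The calculation places the saddle point at a barrier of 11.9 kcal/mol in electronic energy above the separated molecules at ωB97M-V/def2-TZVP//B3LYP-D3(BJ)/def2-SVP in the gas phase. As to the climb, the blind forecast of 12.0 kcal/mol for the barrier in electronic energy above the separated molecules at ωB97M-V/def2-TZVP//B3LYP-D3(BJ)/def2-SVP in the gas phase came out 0.1 kcal/mol too high, which counts as a hit.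

That is one way of quoting this saddle point, and other kinds of energy give other numbers. Next comes a barrier of 12.2 kcal/mol in electronic energy with zero-point energy above the separated molecules at ωB97M-V/def2-TZVP//B3LYP-D3(BJ)/def2-SVP in the gas phase. The enthalpy of activation is the heat that must go in to bring the separated molecules to the saddle point, with their vibrational energy counted. For this step the figure is a barrier of 11.9 kcal/mol in enthalpy above the separated molecules at ωB97M-V/def2-TZVP//B3LYP-D3(BJ)/def2-SVP in the gas phase. The next kind of energy brings a barrier of 22.8 kcal/mol in free energy (harmonic, 1 atm) above the separated molecules at ωB97M-V/def2-TZVP//B3LYP-D3(BJ)/def2-SVP in the gas phase. The treatment of the low modes is a further choice, and it gives a barrier of 23.7 kcal/mol in free energy (low modes after Grimme, 1 atm) above the separated molecules at ωB97M-V/def2-TZVP//B3LYP-D3(BJ)/def2-SVP in the gas phase. A change of standard state gives a barrier of 20.9 kcal/mol in free energy (harmonic, 1 M) above the separated molecules at ωB97M-V/def2-TZVP//B3LYP-D3(BJ)/def2-SVP in the gas phase. Its counterpart is a barrier of 21.8 kcal/mol in free energy (low modes after Grimme, 1 M) above the separated molecules at ωB97M-V/def2-TZVP//B3LYP-D3(BJ)/def2-SVP in the gas phase.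

Now keep the structures and change the method. On the geometries optimised at B3LYP-D3(BJ)/def2-SVP, the saddle point's and those of the minima on both sides, the barrier in electronic energy above the separated molecules in the gas phase comes to 8.6 kcal/mol at B3LYP-D3(BJ)/def2-SVP, 12.6 kcal/mol at M06-2X/6-311+G(d,p), 8.3 kcal/mol at PBE0-D3(BJ)/def2-SVP, 14.7 kcal/mol at ωB97X-D/def2-TZVP and 11.9 kcal/mol at ωB97M-V/def2-TZVP. Set against the method of the geometry, the three shifts can be read one by one. For the first, in electronic energy in the gas phase, the change from B3LYP-D3(BJ)/def2-SVP to M06-2X/6-311+G(d,p)//B3LYP-D3(BJ)/def2-SVP raises the barrier, counted from the separated molecules, by 4.0 kcal/mol. For the second, in electronic energy in the gas phase, the change from B3LYP-D3(BJ)/def2-SVP to PBE0-D3(BJ)/def2-SVP//B3LYP-D3(BJ)/def2-SVP moves the barrier, counted from the separated molecules, by 0.3 kcal/mol, which counts as about the same. For the third, in electronic energy in the gas phase, the change from B3LYP-D3(BJ)/def2-SVP to ωB97X-D/def2-TZVP//B3LYP-D3(BJ)/def2-SVP raises the barrier, counted from the separated molecules, by 6.1 kcal/mol.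

Solvent comes last, with two continuum models for each of two media. Going from the gas phase to a conductor-like polarizable continuum model of acetonitrile at B3LYP-D3(BJ)/def2-SVP, in electronic energy, raises the barrier, counted from the separated molecules, by 2.1 kcal/mol, and going from the gas phase to the SMD (solvation model based on density) continuum model of acetonitrile at B3LYP-D3(BJ)/def2-SVP, in electronic energy, raises the barrier, counted from the separated molecules, by 2.1 kcal/mol. Then going from the gas phase to a conductor-like polarizable continuum model of toluene at B3LYP-D3(BJ)/def2-SVP, in electronic energy, raises the barrier, counted from the separated molecules, by 1.1 kcal/mol, and going from the gas phase to the SMD (solvation model based on density) continuum model of toluene at B3LYP-D3(BJ)/def2-SVP, in electronic energy, raises the barrier, counted from the separated molecules, by 1.6 kcal/mol.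

Past the saddle point, the step leads to the ring. The calculation finds a reaction energy in electronic energy between the minima at the two ends of the path at B3LYP-D3(BJ)/def2-SVP in the gas phase that comes to -77.6 kcal/mol. It also finds a reaction energy in electronic energy between the minima at the two ends of the path at ωB97M-V/def2-TZVP//B3LYP-D3(BJ)/def2-SVP in the gas phase that comes to -86.8 kcal/mol. The step has a reaction energy in electronic energy between the separate, relaxed molecules of the two sides at ωB97M-V/def2-TZVP//B3LYP-D3(BJ)/def2-SVP in the gas phase that comes to -92.5 kcal/mol. The blind forecast of -78.0 kcal/mol for the reaction energy in electronic energy between the separate, relaxed molecules of the two sides at ωB97M-V/def2-TZVP//B3LYP-D3(BJ)/def2-SVP in the gas phase came out 14.5 kcal/mol too high.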